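`c1ccc([N+:1](=[CH2:6])[O-:7])cc1.N#CC[CH:8]=[CH2:4]`

The bonds to make are C6-C8 and O7-C4, and the double bonds C6-N1 and C8-C4 drop to single bonds, all in this reaction: `c1ccc([N+:1](=[CH2:6])[O-:7])cc1.N#CC[CH:8]=[CH2:4]>>N#CC[C@H:8]1[CH2:6][N:1](c2ccccc2)[O:7][CH2:4]1`. So you trade two double bonds for two new single bonds between the partners. What exactly are those partners? Take the nitrone `[CH2:6]=[N+:1]([O-:7])c1ccccc1` to begin with. N1 carries the phenyl ring and a formal positive charge, O7 is bonded to N1 and carries a formal negative charge, and C6 is a methylene end joined to N1 by a double bond. Read along that chain and you get three atoms in a row, C6, N1 and O7, with C6 and O7 as the two ends.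

The other partner is `[CH2:4]=[CH:8]CC#N`. Its double bond joins C4, a methylene end, to C8, and C8 bears a methylene group that leads on to the cyano group.

Which end goes to which? Look at the product, `N#CC[C@@H:8]1[CH2:4][O:7][N:1](c2ccccc2)[CH2:6]1`. O7 is bonded to C4, the methylene end, and C6 is bonded to C8. Now walk around the ring: C8, C6, N1, O7, C4, and back to C8. How many atoms is that? Five, so the product is a five-membered ring, an isoxazolidine, with nitrogen and oxygen still bonded to each other. N1 keeps its phenyl ring. C8 keeps its cyanomethyl group, and the cyano group stands unchanged on the right-hand side. C8 now bears four different groups, and the product as drawn carries no formal charge.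

Both new bonds, C6-C8 and O7-C4, belong to the same step, and the transition state of that step is the exo one. How high is its barrier?

Energies are electronic, at B3LYP-D3(BJ)/def2-SVP; the barrier is counted from the complex of the two partners; each number in a solvent rests on single points at the gas-phase geometries and is set against the gas phase; 0.5 kcal/mol or less counts as about the same. The calculation gives this step a barrier of 15.2 kcal/mol in the gas phase. In the conductor-like model acetonitrile lowers the barrier by 0.8 kcal/mol and toluene lowers it by 0.4 kcal/mol: the second counts as about the same as in the gas phase. In SMD acetonitrile lowers the barrier by 1.4 kcal/mol and toluene lowers it by 0.8 kcal/mol. The two continuum models part most for acetonitrile: SMD gives a barrier 0.6 kcal/mol lower than the conductor-like model. By charge is meant the IAO charge. The labelled atoms are N1, O7 and C6 of the nitrone and C8 and C4 of the other partner, and at them C6-C8 and O7-C4 form and C6-N1 and C8-C4 drop to single bonds. The labelled atoms bear 0.24 e less charge, whatever its sign, at the transition state than at the reactant end of the path. Take 100 steps computed alike whose labelled atoms bear over 0.10 e less charge, signs aside, at the transition state: acetonitrile in the conductor-like model lowers the barrier in 31 of them, leaves it about the same in 36 and raises it in 33; this step is among the 31 with the lower barrier; in SMD acetonitrile lowers this step's barrier.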